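`COC(=O)[N-:3]/[N+:2](C)=[N:8]/C.C[C:4]#[C:1]C(F)(F)F>>COC(=O)[N:3]1[N:2](C)[N:8](C)[C:4](C)=[C:1]1C(F)(F)F`

`C/[N:8]=[N+:2](\C)[N-:3]C(=O)C(F)(F)F.C[C:4]#[C:1]C(F)(F)F>>C[N:8]1[N:2](C)[N:3](C(=O)C(F)(F)F)[C:1](C(F)(F)F)=[C:4]1C`

One class holds both reactions shown: taken from left to right as drawn, either one is a 1,3-dipolar cycloaddition of an azimine to an alkyne.

One group differs between the two drawings: the methoxycarbonyl member has a methoxycarbonyl group on N3, and the trifluoroacetyl member has a trifluoroacetyl group there. On the left-hand side of each reaction stand two separate molecules. One is the azimine, a chain of three nitrogens, N8, N2 and N3, with a double bond N8-N2, a positive charge on N2 and a negative charge on N3; N8 and N2 each carry a methyl group. The other is the alkyne, with the triple bond C4-C1, a methyl group on C4 and a trifluoromethyl group on C1. On the right-hand side stands one molecule, with a five-membered ring made of N3, N2, N8, C4 and C1. Two bonds are new in both members: N8-C4 and N3-C1. N8-N2 is a single bond on the right-hand side, C4-C1 is a double bond, and the drawn charges on N2 and N3 are gone. Every pair of atoms bonded on the left-hand side is still bonded on the right-hand side; what is gone is the second bond of N8-N2 and the third bond of C4-C1. The changed group is bonded through its carbonyl carbon directly to N3 on both sides. N3 is itself an atom whose bonds change: on the left-hand side it is an end of the chain, and on the right-hand side it is a ring nitrogen bonded to N2 and C1.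

The same structures, those optimised at B3LYP-D3(BJ)/def2-SVP, are used at both levels; what is compared throughout is the electronic reaction energy in the gas phase; two reaction energies within 1.0 kcal/mol of each other are too close to call; otherwise the more negative one is named as the lower; for both members the reaction energy is taken between the separate, relaxed molecules of the two sides, right-hand side less left-hand side.

At B3LYP-D3(BJ)/def2-SVP the methoxycarbonyl member shows a reaction energy of -65.5 kcal/mol, the trifluoroacetyl member one of -64.6 kcal/mol, 0.9 kcal/mol from each other: no lower member is named.

The methoxycarbonyl member's reaction energy at ωB97M-V/def2-TZVP amounts to -64.2 kcal/mol, the trifluoroacetyl member's to -62.0 kcal/mol; the two differ by 2.2 kcal/mol, with the methoxycarbonyl member the lower.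

Run the trifluoroacetyl member's reaction forwards and the methoxycarbonyl member's backwards, on paper: the energy of that exchange is the trifluoroacetyl member's reaction energy less the methoxycarbonyl member's.

The step from B3LYP-D3(BJ)/def2-SVP to ωB97M-V/def2-TZVP changes the reaction energy of the methoxycarbonyl member by +1.3 kcal/mol and that of the trifluoroacetyl member by +2.6 kcal/mol; the difference reads +0.9 kcal/mol at B3LYP-D3(BJ)/def2-SVP and +2.2 kcal/mol at ωB97M-V/def2-TZVP and so changes by 1.3 kcal/mol.

From 377 reactions of this class 570 pairs were formed and counted: the median sizes are 1.6 kcal/mol for the shift of a reaction energy and 1.1 kcal/mol for the change of a difference; in eight pairs out of ten the change stays at 2.0 kcal/mol or less; a lower member is named at B3LYP-D3(BJ)/def2-SVP in 447 pairs; at ωB97M-V/def2-TZVP that member stays lower in 417, gives way in 1, and the call is too close in 29; the pairs counted for the class include this pair.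

Looking ahead to the next pair of this class, the difference at B3LYP-D3(BJ)/def2-SVP is kept as the estimate at ωB97M-V/def2-TZVP, with 2.0 kcal/mol either way covering eight cases out of ten; of the 447 ranked pairs the ranking survives in 417; for a single reaction energy the median shift is 1.6 kcal/mol: above a difference's 1.1 kcal/mol, yet under twice that; the 2.0 kcal/mol reflects how the differences scatter, not how accurate either level is.

The rule, applied to this pair, misses by 1.3 kcal/mol, within the 2.0 kcal/mol allowed; at B3LYP-D3(BJ)/def2-SVP no lower member can be named, while at ωB97M-V/def2-TZVP the methoxycarbonyl member lies lower.

How often such an estimate holds was counted on some computed cases of the class; for further cases it may hold less often.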